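Take the methyl group at the far end of `COC(=O)C1=C(c2ccc[c:3]([I:4])c2)CCCCC1.[Cu:2]<-1(<-[n]2ccccc2-c2cccc[n]12)[N:1]1CCCC1=O>>[Cu:2]<-1(<-[n]2ccccc2-c2cccc[n]12)([I:4])([c:3]1cccc(c1)C1CCCCCC=1C(=O)OC)[N:1]1C(=O)CCC1`. It sits on the ester oxygen, and the ester carbonyl carbon is bonded to one alkene carbon of a seven-membered carbon ring. The other alkene carbon of that ring carries a benzene ring, which holds I4 on C3, meta to the alkene. From there the drawing moves to the second molecule, where N1 sits beside a carbonyl carbon in a five-membered ring and is bonded to Cu2. The ligands of Cu2 at the start include bipyridine and a deprotonated pyrrolidinone. OrbMol v2 (a neural network potential) produced both geometries and energies. At the start the two drawn molecules form one complex. What happens here is an oxidative addition of an aryl halide to a neutral copper complex. The aryl halide is not yet bound to Cu2 at the start, and its approach is part of the climb. This is one step of the cycle, from a complex treated as already formed. In the drawing Cu2-C3 and Cu2-I4 form while C3-I4 breaks.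

The forecaster was given the structures, the type of step, the method and a remark on the start, but no number. The forecaster read Cu2 as a closed-shell centre held by the neutral chelating bipyridine and the anionic amidate through N1, fairly electron-rich for copper, yet reasoned that copper gives up electrons reluctantly and that the oxidised state is costly, which pointed to a substantial barrier and an uphill step. The meta group on the aryl ring, a mildly withdrawing alkenyl ester, was judged too far from C3 to do much, though it was thought to help back-donation into the carbon-iodine antibonding orbital a little. The forecaster judged that the weak C3-I4 bond favoured reaction, iodide being the easiest halide to cleave. The path was pictured as a concerted insertion of Cu2 into C3-I4. With nothing in the gas phase to stabilise the charge shifting onto I4, and with some dispersion contact in the starting minimum to give up, the forecaster pushed the barrier up further. The new bonds from Cu2 to C3 and I4 were not thought to repay the broken bond and the oxidation cost in full, which left the product above the start. The forecaster reasoned that an uphill step pointed to a late saddle point, with the bond from Cu2 to C3 almost formed and C3-I4 well stretched.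

Now for what the calculation found. OrbMol v2 was fitted to ωB97M-V/def2-TZVPD; a small network trained at this level on like steps corrected the electronic energies. All three points were computed with paired spins, as a singlet. Gas-phase electronic energy is meant, counted from the first minimum. The climb reaches a saddle point 23.7 kcal/mol above the start. The start is one located arrangement of the partners, in one conformer, which need not be the lowest. Where does the step end? The end lies 18.8 kcal/mol above the start. The final form sits behind a return barrier of 4.9 kcal/mol. The electronic energies hold no zero-point energy.

On to the atoms around Cu2. C3-I4 runs from 2.09 Å through 2.42 Å at the top of the barrier to 3.05 Å. Cu2-C3 is 2.06 Å at the top of the barrier and 1.91 Å in the final form. Cu2-I4 is 2.54 Å at the top of the barrier and 2.49 Å in the final form. At the top of the barrier the angle C3-Cu2-I4 is 62°, in the final form 87°. The angle N1-Cu2-C3 runs from 94° at the top of the barrier to 85° in the final form. At the top of the barrier Cu2-N1 is 1.98 Å, in the final form 1.90 Å.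

Scoring the forecast now, energies first. For the barrier the guess was 28.0 kcal/mol, 4.3 kcal/mol too high. On end minus start the forecaster offered 15.0 kcal/mol, which is 3.8 kcal/mol too low. Then the geometry. The guess for Cu2-C3 at the saddle point, 1.98 Å, ended up 0.08 Å too short. For C3-I4 in the transition state the guess, 2.42 Å, equals what was computed. One nitrogen of the chelating ligand is held only loosely by copper once this step has ended.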